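Read the groups on the reacting atoms straight off the drawing: `CC(=O)/[CH:4]=[N+:9](/C)[O-:3].C/[N:7]=[CH:2]/CC(F)F>>CC(=O)[C@H:4]1[N:9](C)[O:3][N:7](C)[C@@H:2]1CC(F)F`. What sits on them? C4 carries one hydrogen and a carbonyl group that ends in a methyl group, and it stands double-bonded to N9; N9 carries a methyl group and O3, with a formal plus charge on N9 and a formal minus charge on O3. On the partner, N7 carries a methyl group and stands double-bonded to C2, and C2 carries one hydrogen and a methylene group joined to a carbon with two fluorine atoms and one hydrogen. As drawn, from left to right, this step is a 1,3-dipolar cycloaddition of a nitrone to an imine. This way round is one of two ways in which these two partners could add; calculation alone does not settle which way such partners take in an experiment.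

What do you find on the product side? You find one molecule, `CC(=O)[C@@H:4]1[C@@H:2](CC(F)F)[N:7](C)[O:3][N:9]1C`, with a ring of five atoms in the order C4, N9, O3, N7, C2. Which bonds are new? C4-C2 forms, and O3-N7 forms. And what is gone? C4-N9 drops to a single bond, and C2-N7 drops to a single bond. The formal charges on N9 and O3 are gone as well. C4 and C2 are both stereocentres in the product, each with its hydrogen.

Reaction energies are differences between the separate, relaxed molecules of the two sides; the geometries come from B3LYP-D3(BJ)/def2-SVP and stay the same at both levels; all energies are electronic energies in the gas phase. This step's reaction energy is 3.5 kcal/mol at B3LYP-D3(BJ)/def2-SVP and -1.0 kcal/mol at ωB97M-V/def2-TZVP: a shift of -4.5 kcal/mol; so the reaction energy changes sign with the level. Among the 73 steps counted for this class, shifts run from -5.4 kcal/mol to -1.5 kcal/mol in eight cases of ten, with a median of -2.9 kcal/mol; not among those counted, this step lies inside that span. For a further step of this class, take 2.9 kcal/mol off the value at B3LYP-D3(BJ)/def2-SVP, and the result estimates that step's reaction energy at ωB97M-V/def2-TZVP; 2.5 kcal/mol is the margin, as far as that span reaches from the median; that margin is on the change of level alone; a margin of more than half the median (2.5 kcal/mol on 2.9 kcal/mol) leaves the sign of the shift settled in eight cases of ten and its size open between -5.4 kcal/mol and -1.5 kcal/mol: what carries over is which way, not how far. For this step the rule yields 3.5 kcal/mol less 2.9 kcal/mol, that is 0.6 kcal/mol; the value computed at ωB97M-V/def2-TZVP is -1.0 kcal/mol, 1.6 kcal/mol away, inside the margin; taken over unchanged, the value at B3LYP-D3(BJ)/def2-SVP would lie 4.5 kcal/mol from the one at ωB97M-V/def2-TZVP.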